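`[CH:8]#[N+:9][NH-:3].C[C:7](CO)=[CH2:1]`

The ring of atoms in which the bonds change has five members at the saddle point, C8, N9, N3, C1 and C7, and the whole step as drawn is `[CH:8]#[N+:9][NH-:3].C[C:7](CO)=[CH2:1]>>C[C@:7]1(CO)[CH:8]=[N:9][NH:3][CH2:1]1`. As drawn, from left to right, this step is a 1,3-dipolar cycloaddition of a nitrile imine to an alkene.

Dipole side: `[CH:8]#[N+:9][NH-:3]` is the bare parent. C8 carries one hydrogen and a triple bond to N9. N9 carries the formal positive charge and has a single bond to N3. N3 carries the formal negative charge and one hydrogen. This three-atom chain has no further substituent at either end.

Alkene side: `[CH2:1]=[C:7](C)CO` has its double bond between C7 and C1. C1 is a methylene end with two hydrogens. C7 has no hydrogen of its own: it bears a methyl group and a hydroxymethyl group. The oxygen of that group stands outside the bond changes as drawn.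

Pairing as drawn: C8 meets the substituted carbon C7, and N3 meets the methylene end C1. Two bonds form, C8-C7 and N3-C1. C8-N9 drops from a triple to a double bond. C7-C1 drops to a single bond. Both formal charges are gone on the product side.

The product `C[C@:7]1(CO)[CH:8]=[N:9][NH:3][CH2:1]1` has a new five-membered ring, closed by C8-C7 and N3-C1. C7 is now a stereocentre, drawn with one definite configuration, and bears the methyl group, the hydroxymethyl group and two ring carbons. C8 keeps its hydrogen and now has a carbon-nitrogen double bond, and N3 keeps its hydrogen.

B3LYP-D3(BJ)/def2-SVP, gas phase, for energies, geometries and harmonic frequencies alike; in this class two molecules meet at the saddle point, and both barriers count from the separated molecules. The energy that vibrations keep at absolute zero, the zero-point energy, differs between starting point and saddle point: that difference is added. In electronic energy 6.9 kcal/mol, with zero-point energy 8.4 kcal/mol: this reaction's correction comes to +1.5 kcal/mol. Four in five of 176 counted reactions of the class show a correction from +0.8 kcal/mol to +1.6 kcal/mol, median +1.4 kcal/mol. Adding 1.4 kcal/mol to the electronic barrier of each of these reactions gave the one with zero-point energy to within 0.6 kcal/mol in at least four cases in five: the margin to keep. 6.9 kcal/mol plus 1.4 kcal/mol makes 8.3 kcal/mol; computed: 8.4 kcal/mol; the gap, 0.1 kcal/mol, lies inside the margin.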